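`Clc1ccc(/[CH:5]=[S+:1]/[O-:2])cc1.COC[C:7]#[CH:9]`

Notes to self, read straight off the drawing. On C5 of `Clc1ccc(/[CH:5]=[S+:1]/[O-:2])cc1` sit one hydrogen and a para-chlorophenyl ring; C5 is double-bonded to S1, and S1 also carries O2. As drawn, S1 has the formal positive charge and O2 the formal negative one, and the aryl ring stands trans to O2 across the C5-S1 double bond. The chlorine is on the ring position para to the carbon attached to C5.

The partner is `COC[C:7]#[CH:9]`, with a terminal triple bond between C7 and C9. C9 holds one hydrogen. C7 holds a methoxymethyl group: a methylene attached to C7, then an ether oxygen, then a methyl. Careful here: that ether oxygen is unlabelled and is a different atom from the reacting O2.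

The whole change as drawn is `Clc1ccc(/[CH:5]=[S+:1]/[O-:2])cc1.COC[C:7]#[CH:9]>>COC[C:7]1=[CH:9][C@@H:5](c2ccc(Cl)cc2)[S:1][O:2]1`.

Two new bonds form in this one step: C5-C9 joins the aryl-bearing carbon to the hydrogen-bearing end of the triple bond, and O2-C7 joins the oxygen to the end holding the methoxymethyl group. C5-S1 drops to a single bond, and C7-C9 drops from a triple to a double bond.

The product is `COC[C:7]1=[CH:9][C@@H:5](c2ccc(Cl)cc2)[S:1][O:2]1`, a neutral five-membered ring. Going round it: S1, O2, C7, C9, C5, and back to S1. Sulfur and oxygen are neighbours in the ring, and the formal charges are gone. The para-chlorophenyl ring stays on C5, which now also carries its hydrogen, C9 and S1, and is drawn as a stereocentre. The methoxymethyl group stays on C7, a ring carbon bonded to O2 and double-bonded to C9. C9 keeps its hydrogen.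

A card of this reaction's class is counted over 44 reactions that we have computed ourselves, each with a path that joins its two ends; each is, as drawn, a 1,3-dipolar cycloaddition of a sulfine (a thiocarbonyl oxide) to an alkyne; all of them are computed here along the path that bonds the substituted carbon of the alkyne to the oxygen end of the dipole, and vary in the group trans to the oxygen on the thiocarbonyl S-oxide's hydrogen-bearing carbon and in the group on the triple bond; this reaction, of which the same holds, is not among them. Energies are electronic energies at ωB97M-V/def2-TZVP//B3LYP-D3(BJ)/def2-SVP in the gas phase; a barrier counts from the separated molecules. On the card the middle eight tenths of the barriers run from 15.9 kcal/mol to 20.4 kcal/mol, around a median of 17.9 kcal/mol: that median is the estimate for this reaction. The card's test on itself: each member is left out in turn and given the median of the others; the mean absolute error is 1.3 kcal/mol, and 75% of the estimates lie within two kcal/mol. For this reaction the calculation gives a barrier of 16.6 kcal/mol. Against the card's middle eight tenths this barrier lies inside the span. The estimate is 1.3 kcal/mol too high; this miss is about as large as the card's mean error, 1.3 kcal/mol. At the saddle point, C5-C9 measures 2.06 Å to 2.24 Å in eight of ten of the card's reactions; the estimate, their median, is 2.10 Å, the calculated length 2.15 Å, 0.05 Å apart; O2-C7 measures 2.13 Å to 2.42 Å in eight of ten of the card's reactions; the estimate, their median, is 2.36 Å, the calculated length 2.20 Å, 0.16 Å apart. O2-C7 is the longer of the two forming bonds in the card's estimate and in the calculation alike. As judged by how far its bonds have changed, the saddle point is early.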